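A: The bonds to make and break stand in `c1ccc(-[c:9]2cc[c:3]([O:2][CH2:8][CH:11]=[CH2:7])[cH:1][cH:4]2)cc1>>C1=C[C:9](c2ccccc2)=[CH:4][C@@H:1]([CH2:7][CH:11]=[CH2:8])[C:3]1=[O:2]`: C1-C7 forms, O2-C8 breaks.

B: What else does the drawing demand?

A: C3-O2 rises to a double bond, C8-C11 rises to a double bond, and C4-C9 rises to a double bond. C11-C7 drops to a single bond, C1-C3 drops to a single bond, and C1-C4 drops to a single bond. In the product, C1 holds a hydrogen and the allyl chain through C7, and C3 carries the carbonyl oxygen O2.

B: Name the class.

A: As drawn, from left to right, this step is a Claisen-type [3,3]-sigmatropic rearrangement of an allyl vinyl or allyl aryl ether, sulfide or amine.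

B: And the ring at the saddle point?

A: There C1, C3, O2, C8, C11 and C7 form a ring of six atoms, a boat, with C4 and C9 outside it.

B: How high is the barrier? When somebody quotes one, which energy and which level do they mean? How far does the number move from one kind of energy to the next, and from one level to the next?

A: Take the bare electronic energy to begin with. Here the level is ωB97M-V/def2-TZVP//B3LYP-D3(BJ)/def2-SVP in the gas phase, energies are told in electronic energy and a barrier is measured from the reactant at its lowest located minimum, save where something else is named. The step has a 45.3 kcal/mol barrier at ωB97M-V/def2-TZVP//B3LYP-D3(BJ)/def2-SVP in the gas phase, in electronic energy, above the reactant at its lowest located minimum.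

B: And with zero-point energy?

A: The calculation gives a 43.4 kcal/mol barrier at ωB97M-V/def2-TZVP//B3LYP-D3(BJ)/def2-SVP in the gas phase, in electronic energy with zero-point energy, above the reactant at its lowest located minimum.

B: Enthalpy?

A: Here the step has a 43.2 kcal/mol barrier at ωB97M-V/def2-TZVP//B3LYP-D3(BJ)/def2-SVP in the gas phase, in enthalpy, above the reactant at its lowest located minimum.

B: What do you mean by the free energy of activation?

A: The free energy of activation is the gap in Gibbs free energy between the saddle point and the reactant. For this step the figure is a 44.1 kcal/mol barrier at ωB97M-V/def2-TZVP//B3LYP-D3(BJ)/def2-SVP in the gas phase, in free energy (harmonic, 1 atm), above the reactant at its lowest located minimum.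

B: And the low modes?

A: Their treatment brings a 43.8 kcal/mol barrier at ωB97M-V/def2-TZVP//B3LYP-D3(BJ)/def2-SVP in the gas phase, in free energy (low modes after Grimme, 1 atm), above the reactant at its lowest located minimum.

B: Then the standard state.

A: Under the other standard state the harmonic treatment brings a 44.1 kcal/mol barrier at ωB97M-V/def2-TZVP//B3LYP-D3(BJ)/def2-SVP in the gas phase, in free energy (harmonic, 1 M), above the reactant at its lowest located minimum. The treatment of the low modes there brings a 43.8 kcal/mol barrier at ωB97M-V/def2-TZVP//B3LYP-D3(BJ)/def2-SVP in the gas phase, in free energy (low modes after Grimme, 1 M), above the reactant at its lowest located minimum.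

B: Keep the geometries and change the level. What comes out?

A: One set of structures, the saddle point and the minima on both sides as optimised at B3LYP-D3(BJ)/def2-SVP, gives a barrier in electronic energy above the reactant at its lowest located minimum in the gas phase of 37.9 kcal/mol at B3LYP-D3(BJ)/def2-SVP, 35.6 kcal/mol at B3LYP-D3(BJ)/def2-TZVP, 47.4 kcal/mol at M06-2X/6-31G(d), 46.8 kcal/mol at ωB97X-D/def2-SVP and 45.3 kcal/mol at ωB97M-V/def2-TZVP.

B: Measured against the level of the geometries themselves?

A: Going from B3LYP-D3(BJ)/def2-SVP to B3LYP-D3(BJ)/def2-TZVP//B3LYP-D3(BJ)/def2-SVP, in electronic energy in the gas phase, lowers the barrier, counted from the reactant at its lowest located minimum, by 2.3 kcal/mol.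

B: The next one?

A: Going from B3LYP-D3(BJ)/def2-SVP to M06-2X/6-31G(d)//B3LYP-D3(BJ)/def2-SVP, in electronic energy in the gas phase, raises the barrier, counted from the reactant at its lowest located minimum, by 9.5 kcal/mol.

B: And the remaining one?

A: Going from B3LYP-D3(BJ)/def2-SVP to ωB97X-D/def2-SVP//B3LYP-D3(BJ)/def2-SVP, in electronic energy in the gas phase, raises the barrier, counted from the reactant at its lowest located minimum, by 8.9 kcal/mol.

B: Where does the step lead?

A: The path has a reaction energy of 12.2 kcal/mol at B3LYP-D3(BJ)/def2-SVP in the gas phase, in electronic energy, between the minima at the two ends of the path.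

B: And the second figure?

A: The step ends with a reaction energy of 10.5 kcal/mol at ωB97M-V/def2-TZVP//B3LYP-D3(BJ)/def2-SVP in the gas phase, in electronic energy, between the minima at the two ends of the path.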